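`[CH2:8]=[NH+:5][CH2-:4].C/[CH:9]=[CH:1]/C(F)(F)F`

The bonds we have to make are C8-C9 and C4-C1, and we write them into the step as `[CH2:8]=[NH+:5][CH2-:4].C/[CH:9]=[CH:1]/C(F)(F)F>>C[C@H:9]1[CH2:8][NH:5][CH2:4][C@@H:1]1C(F)(F)F`. Two new bonds form, and on the drawing nothing breaks outright: C8-N5 drops to a single bond, and C9-C1 drops to a single bond. The step drawn here, read from left to right, is a 1,3-dipolar cycloaddition of an azomethine ylide to an alkene. Partner A is `[CH2:8]=[NH+:5][CH2-:4]`, which bears C4, N5 and C8, and partner B is `C/[CH:9]=[CH:1]/C(F)(F)F`, which bears C1 and C9.

Let us look at what sits on the reacting atoms. C8 and C4 are the two methylene ends of partner A, with N5 between them. N5 keeps its hydrogen, and the drawing puts a positive formal charge on N5 and a negative formal charge on C4. On partner B, C9 carries the methyl group and C1 carries the trifluoromethyl group. With C8-C9 and C4-C1 in place, the atoms C1, C9, C8, N5 and C4 make a five-membered ring.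

We want bond orders and charges on the board, and the charges are IAO charges and the bond orders are of Wiberg's kind, in the IAO basis, at B3LYP-D3(BJ)/def2-SVP. The two ends of partner A differ in formal charge, and the two alkene carbons carry different groups. Does one new bond then run ahead of the other at the saddle point, or do they grow in step? Which partner hands electrons to which? What does it cost to bend each one into shape?

We take the geometry to begin with. The transition state we are looking at is endo, with the methyl group as the reference. Its optimised structure has 2.51 Å for C8-C9 and 2.64 Å for C4-C1 at the transition state. For scale, the product has C8-C9 at 1.55 Å at the product end of the path and C4-C1 at 1.56 Å. How far has each new bond come? Back at the saddle point, we find a C8-C9 bond order of 0.22 at the transition state and a C4-C1 bond order of 0.18. The two forming bonds have made 17% of their change in bond order on average. At the transition state, C8-C9 and C4-C1 are about equally far along, with a synchronicity of 0.90 at the transition state. Along the existing skeleton we find a C8-N5 bond order of 1.35 at the transition state, a C9-C1 bond order of 1.67 and an N5-C4 bond order of 1.39. The saddle point is early.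

Now the electrons, and the direction in which they go. Partner A has given up 0.16 e of charge at the transition state, and partner B has taken up 0.16 e of charge at the transition state. On the orbital side, the gap from the HOMO of partner B to the LUMO of partner A at B3LYP-D3(BJ)/def2-SVP, 7.9 eV, is larger than the gap from the HOMO of partner A to the LUMO of partner B at B3LYP-D3(BJ)/def2-SVP, 3.8 eV.

Energies come next, and unless something else is named, barriers are counted from the separated molecules and given in electronic energy, in the gas phase, at ωB97M-V/def2-TZVP//B3LYP-D3(BJ)/def2-SVP. For the bending of the two partners, the electronic distortion energy of partner A at B3LYP-D3(BJ)/def2-SVP in the gas phase, 3.5 kcal/mol, is smaller than that of partner B, 4.9 kcal/mol. The two bent partners then meet with an electronic interaction energy of -14.1 kcal/mol between the two distorted partners at the transition state at B3LYP-D3(BJ)/def2-SVP in the gas phase.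

How high is the climb? The calculation gives a barrier of -2.8 kcal/mol at ωB97M-V/def2-TZVP//B3LYP-D3(BJ)/def2-SVP in the gas phase, in electronic energy, above the separated molecules. Beside it stands a barrier of 2.2 kcal/mol at ωB97M-V/def2-TZVP//B3LYP-D3(BJ)/def2-SVP in the gas phase, in electronic energy, above the complex of the two partners. The minus sign means that the saddle point lies below the separated molecules, which first bind to a complex 5.0 kcal/mol below them.

Where does the step end? The path finishes with a -75.2 kcal/mol reaction energy at ωB97M-V/def2-TZVP//B3LYP-D3(BJ)/def2-SVP in the gas phase, in electronic energy, between the separate, relaxed molecules of the two sides.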